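Start with the groups beside the moving bond in this quinolone acid, which carries a nitro-bearing five-membered ring on its ring nitrogen: `O=C(O)c1[cH:10][n:8]([c:3]2[cH:4]c(c(F)cc2c1=O)N1CCN(CC1)C)-[c:5]1[cH:6]c(c[n:9]1[CH3:7])[N+](=O)[O-]`

The moving part is N8-C5, the single bond from the quinolone nitrogen to the five-membered ring. Coordinates and energies rest on OrbMol v2, which is a neural network potential. Of the four atoms beside the axis, C3 belongs to a fused ring, C10 bears a hydrogen, N9 bears a methyl group and C6 bears a hydrogen. The nitro group sits on the carbon beyond C6, the acid on the carbon beyond C10, and H4 on the carbon beyond C3. No bond forms or breaks: this is the passage of two joined aromatic rings through a common plane. Going through the plane brings C3 past C6 and C10 past N9. A second flat form, C3 beside N9, was left out.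

The forecaster, working from the drawing alone, first weighed the methyl on N9 against the lone hydrogen on C6 and judged both flanks crowded. That crowding pointed to a start strongly turned but short of a right angle, with the wide exterior angles of the five-membered ring allowing some departure. Any pull toward flatness seemed weak, as the electron-poor nitro ring had little to gain from a nitrogen whose electrons were already committed within the quinolone. In the flat form, the forecaster pictured the methyl passing H10 while H6 passed H4, the gentler of the two arrangements, as it kept the methyl out of the tighter site near H4. Two contacts would arrive at once, tightened by the short bond, though splayed substituents and buckling rings offered relief. Adding a methyl-against-hydrogen cost to a hydrogen-against-hydrogen cost, with little returned by overlap between the rings, gave the forecast barrier.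

Now for the calculation. The potential aims to copy ωB97M-V in def2-TZVPD. The angle between the two ring planes goes from about 85° at the start to 6° at the saddle point and to about 85° at the end. The guess for the twist at the start, 73°, lay about 12° too narrow. Gas-phase electronic energy is meant, counted from the first minimum. The path passes through a saddle point 17.9 kcal/mol above the start. The path began from one starting conformer. The guess of 14.0 kcal/mol for the barrier lay 3.9 kcal/mol too low. End minus start comes to 0.3 kcal/mol, and the two count as level.

Two edges carry the contacts to watch. On the edge where C3 faces C6, the closest contact at the transition state is H4···H6 at 1.90 Å, and on the edge where C10 faces N9, the closest contact at the saddle point is H10···H7 at 1.94 Å. The torsion C3-N8-C5-N9 measures 168° in the transition structure. Look at the hinge as well. N8-C5 runs from 1.41 Å through 1.42 Å at the saddle to 1.41 Å. At the saddle point the angle C10-N8-C5 comes to 121°; it is 120° at the start and 120° at the end.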